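Which bonds have to be made and broken in `COC[C:8](/[CH:5]=[N:7]/C)=[CH:6]/[O:9][SiH:2](C)C>>COC/[C:8](=[CH:5]/[N:7](C)[SiH:2](C)C)[CH:6]=[O:9]`?

N7-Si2 has to form and O9-Si2 has to break. The step drawn here, read from left to right, is a 1,5-shift of a silyl group from oxygen to nitrogen.

Take the reactant from its nitrogen end. N7 carries a methyl group and is doubly bonded to C5, an imine carbon that bears one hydrogen. C5 is joined by a single bond to C8. C8 carries a methoxymethyl group and is doubly bonded to C6, and C6 bears one hydrogen and O9. O9 is singly bonded to Si2, a silicon that carries one hydrogen and two methyl groups. The five atoms N7, C5, C8, C6 and O9 form an open chain, with Si2 on O9 at one end.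

In the product, N7 bears Si2, its methyl group and C5. N7-C5 drops to a single bond, C5-C8 rises to a double bond, C8-C6 drops to a single bond and C6-O9 rises to a double bond. C6 and O9 now make up an aldehyde group on C8, and N7 is the nitrogen of an enamine.

B3LYP-D3(BJ)/def2-SVP, gas phase, for energies, geometries and harmonic frequencies alike; in this class one molecule passes through the saddle point, and both barriers count from the reactant at its lowest located minimum. A barrier with zero-point energy is the electronic barrier plus the change in the energy that vibrations retain at absolute zero. This step's barrier is 3.5 kcal/mol in electronic energy and 4.1 kcal/mol with zero-point energy: a correction of +0.6 kcal/mol. 65 of this class's steps give a median correction of +0.5 kcal/mol; their middle four fifths span +0.3 kcal/mol to +0.8 kcal/mol; the step told here lies inside that range. An estimate for a further step of the class: its electronic barrier and 0.5 kcal/mol on top, give or take 0.3 kcal/mol; at least four counted steps in five bear that out. This step's own sum, 4.0 kcal/mol, misses the computed 4.1 kcal/mol by 0.1 kcal/mol: inside the margin.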